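Question: for the fragmentation `O=[CH:6][NH:9][CH2:1][CH2:3][C:4]#[CH:5]>>[NH:9]=[CH2:1].O=[CH:6][CH:5]=[C:4]=[CH2:3]`, what would one forecast from the structures alone for the barrier, for the two bonds to C6 at the transition state and for the position of that transition state, and what does the calculation give?

The forecaster's first thought was that this should be a fragmentation of the retro-ene type in which a formyl group migrates where a hydrogen usually would. The forecaster reasoned that moving a carbon group should be harder than moving a hydrogen, because the carbon would need directed orbitals toward both partners at once. It reasoned further that breaking the bond between the formyl carbon and the nitrogen should cost the stabilisation of the amide. The forecaster argued that the alkyne would have to bend strongly to bring its terminal carbon within reach of the formyl carbon. Some relief was expected from the empty orbital of pi type on the acyl carbon, which the forecaster thought could accept electron density from the alkyne. Weighing these points, the forecaster expected a high barrier. The forecaster assumed that the products would lie above the reactant in energy, so the transition state should lean toward the product side. The forecaster pictured the amide bond as substantially stretched there, and it thought that the new carbon-carbon bond should be fairly well developed. In the forecaster's view both bonds to the formyl carbon would be partial to a similar degree, and it guessed the same length for the two. Its commitment was that the transition state would be late.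

Now the structures as drawn. In the reactant `O=[CH:6][NH:9][CH2:1][CH2:3][C:4]#[CH:5]` the formyl carbon C6 is bonded to N9, N9 to the methylene carbon C1, C1 to C3, and C3 to the alkyne carbon C4, whose partner C5 is the terminal carbon. In the products `[NH:9]=[CH2:1]` and `O=[CH:6][CH:5]=[C:4]=[CH2:3]` the bond C6-C5 forms, while C6-N9 breaks and C1-C3 breaks. N9-C1 rises to a double bond, C3-C4 rises to a double bond, and the triple bond of the alkyne is a double bond of the allene on the product side. The reacting atoms form a ring of six atoms at the transition state.

The saddle point and the energies at ωB97X-D3/def2-TZVP are those of the data set of Grambow, Pattanaik and Green: electronic energies in the gas phase, each side as the set optimised it, the molecules of a side together as one complex. The set checked that the motion of the imaginary mode fits the bonds that change and reports no path followed down from the saddle point. Bond orders (Wiberg, IAO basis) and IAO charges are ours, at B3LYP-D3(BJ)/def2-SVP on the set's geometries, as is any energy named at that level.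

The geometry comes before the energies. For the new bond the optimised saddle point has a C6-C5 distance of 1.83 Å at the transition state, beside a C6-C5 distance of 1.48 Å in the products' complex. On this length, the blind forecast of 1.90 Å for C6-C5 at the transition state is 0.07 Å longer than the calculated value and counts as a hit. The amide bond shows a C6-N9 distance of 1.35 Å in the reactant and a C6-N9 distance of 1.49 Å at the transition state. The forecast of 1.90 Å for C6-N9 is 0.41 Å longer than the calculated value. The third bond of the list has a C1-C3 distance of 1.53 Å in the reactant and a C1-C3 distance of 2.36 Å at the transition state.

The bond orders tell how much of each change is in place at the saddle point: C6-C5 has made 52% of its change in bond order, C6-N9 has made 30% of its change in bond order, and C1-C3 has made 70% of its change in bond order. For the two breaking bonds, the bond order of C1-C3 at the transition state, 0.29, is smaller than that of C6-N9, 0.87. The three bonds that only change their order show an N9-C1 bond order of 1.52 at the transition state, a C3-C4 bond order of 1.59 and a C4-C5 bond order of 2.20. On average the three forming and breaking bonds stand at 51% of their change in bond order. As to where the transition state stands between the two sides: the blind forecast that the transition state would be late does not hold: this is a central transition state.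

The energies remain. Computed for the step is a reaction energy that comes to 34.3 kcal/mol. The way back has a reverse barrier above the products' complex that comes to 32.5 kcal/mol. In the forward direction the calculation finds a 66.8 kcal/mol barrier above the reactant. Against that number, the blind forecast of 85.0 kcal/mol for the barrier lies 18.2 kcal/mol over the calculated value.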